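`c1c[n:7]2[c:9]([n:6]1)[CH2:4]C2`

Let us start with who sits where. C9 carries N6, N7 and the methylene C4. N7 carries C9, a second methylene and a ring carbon, and N6 links C9 to another ring carbon. The drawn reactant fuses a five-membered ring to a four-membered ring. The step on the board is `c1c[n:7]2[c:9]([n:6]1)[CH2:4]C2>>C(=C/[N:7]1C[CH2:4]1)/[N+:6]#[C-:9]`. Reading across the arrow, C4-N7 forms, and C4-C9 and C9-N7 break. On the right we see C9 as the terminal carbon of an isocyanide on N6. N7 now sits in an aziridine with C4 and the second methylene, and the two remaining ring carbons stay as a vinyl link between N6 and N7.

What might we anticipate from these drawings alone? The forecaster reasoned that the product should lie above the reactant. It expected a barrier of the kind met when a ring carbon is cleaved out of its ring. The forecaster pictured C4 as a migrating group that slides from C9 toward N7. It reasoned that C4-N7 should form before C9-N7 lets go. It expected the expulsion of C9 to be the final event, with two stages funnelled through one transition state. The forecaster concluded that a product lying above the reactant should pull the transition state toward itself, so that the transition state should be late.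

Now we walk the path, and we need a convention for the heights: unless something else is named, an energy here is an electronic energy at B3LYP-D3(BJ)/def2-SVP in the gas phase, and a barrier is counted from the minimum at the reactant end of the path. By bond order is meant the Wiberg bond order in the IAO basis.

We mark C4, N7 and C9 on the board: at 1% of the stretch of the path in which the bonds change the electronic energy at B3LYP-D3(BJ)/def2-SVP in the gas phase is 38.7 kcal/mol above the minimum at the reactant end of the path, with C4-N7 at 2.05 Å (bond order 0.04), C4-C9 at 1.81 Å (0.90), C9-N7 at 1.38 Å (1.19).

Where on this stretch does the transition state lie? The transition state lies at 44% of the stretch of the path in which the bonds change. C4-C9 is further along than C4-N7 at the transition state, and C4-C9 is further along than C9-N7 at the transition state. On its position, the blind forecast that the transition state would be late does not hold: judged by how far the bond changes have come, the transition state is central.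

How high does it stand? The calculation gives a barrier of 85.7 kcal/mol in electronic energy above the minimum at the reactant end of the path at B3LYP-D3(BJ)/def2-SVP in the gas phase. Beside it stands a barrier of 83.9 kcal/mol in electronic energy above the minimum at the reactant end of the path at ωB97M-V/def2-TZVP//B3LYP-D3(BJ)/def2-SVP in the gas phase. The blind forecast of 52.0 kcal/mol for the barrier in electronic energy above the minimum at the reactant end of the path at B3LYP-D3(BJ)/def2-SVP in the gas phase was 33.7 kcal/mol too low.

Do C4-C9 and C9-N7 change in one movement, or one bond and then the other? Along the path C9-N7 lags behind C4-C9. C4-C9 is half changed at 33% of the stretch of the path in which the bonds change, and C9-N7 is half changed at 64% of that stretch. The blind forecast that the path would run in two stages does not hold: the path runs in one stage. As for the sequence at N7, the forecast that C4-N7 would change before C9-N7 along the path has the numbers leaning in its favour: they put C4-N7 ahead, though not by enough on every measure for a firm call.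

Now back to C4, N7 and C9: at 51% of the stretch of the path in which the bonds change the electronic energy at B3LYP-D3(BJ)/def2-SVP in the gas phase is 83.5 kcal/mol above the minimum at the reactant end of the path, with C4-N7 at 1.71 Å (bond order 0.68), C4-C9 at 2.34 Å (0.14), C9-N7 at 1.59 Å (0.81). The point at 51% of that stretch is not the path's end: its energy stands 46.9 kcal/mol above the minimum at the product end of the path. The step has a 36.6 kcal/mol reaction energy in electronic energy between the minima at the two ends of the path at B3LYP-D3(BJ)/def2-SVP in the gas phase.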